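Which bonds change in the step `N#CC/[CH:2]=[S+:5]/[O-:4].C[C:8]#[C:3]Br>>C[C:8]1=[C:3](Br)[C@H:2](CC#N)[S:5][O:4]1`, and what barrier does the calculation give it? The step drawn here, read from left to right, is a 1,3-dipolar cycloaddition of a sulfine (a thiocarbonyl oxide) to an alkyne.

Two bonds have to be made, C2-C3 and O4-C8. Among the bonds already present, C2-S5 drops to a single bond from the double bond drawn in the sulfine, and C3-C8 drops to a double bond from the triple bond drawn in the alkyne. S5-O4 is drawn as a single bond on both sides of the arrow, and the formal charges on its two atoms are what differ between the drawings.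

The sulfine `N#CC/[CH:2]=[S+:5]/[O-:4]` offers three reacting atoms in a row: C2, S5 and O4. C2 bears one hydrogen and a cyanomethyl group, whose cyano group stays as drawn throughout. S5 carries the formal positive charge, and O4, at the end of the row, carries the formal negative charge. The alkyne `C[C:8]#[C:3]Br` offers the two carbons of its triple bond: C3 bears bromine and C8 bears a methyl group. The bromine-bearing C3 is the partner of C2, and the methyl-bearing C8 is the partner of O4. At the saddle point the reacting atoms form a ring of five atoms.

The product `C[C:8]1=[C:3](Br)[C@H:2](CC#N)[S:5][O:4]1` holds a new five-membered ring, closed by the new bonds C2-C3 and O4-C8. C2 is now a stereocentre bearing hydrogen, the cyanomethyl group, C3 and S5, while S5 and O4 are neutral.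

Counted from the separated molecules: electronic energies, gas phase, geometries from B3LYP-D3(BJ)/def2-SVP throughout. -1.0 kcal/mol: by so much this step's barrier moves from M06-2X/def2-TZVP, 19.8 kcal/mol, to ωB97M-V/def2-TZVP, 18.8 kcal/mol. Of its class 511 steps are computed alike: for them that move has a median of -0.5 kcal/mol, and eight of ten lie between -1.1 kcal/mol and +0.2 kcal/mol: this step lies inside that span. Between M06-2X/def2-TZVP and ωB97M-V/def2-TZVP the class's median move is small, -0.5 kcal/mol: on a next step of this class computed alike it is the allowance that counts: 0.7 kcal/mol around the barrier at M06-2X/def2-TZVP with the median added, as in eight of ten or more of these steps. On this step itself 19.8 kcal/mol with the median added gives 19.3 kcal/mol, 0.5 kcal/mol from the 18.8 kcal/mol at ωB97M-V/def2-TZVP: within that allowance.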